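On seeing `CCC/[C:1](C)=[S+:4]/[O-:8].c1csc([C:6]#[CH:2])c1>>CCC[C@@:1]1(C)[S:4][O:8][CH:2]=[C:6]1c1cccs1`, the forecaster thought of one climb from a weakly bound complex straight to the ring. As drawn, from left to right, this step is a 1,3-dipolar cycloaddition of a sulfine (a thiocarbonyl oxide) to an alkyne. Partner A is `CCC/[C:1](C)=[S+:4]/[O-:8]`, which bears C1, S4 and O8, and partner B is `[CH:2]#[C:6]c1cccs1`, which bears C2 and C6.

A synthetic chemist reads the drawing atom by atom. C1 carries a propyl group and a methyl group and is double-bonded to S4, and S4 carries O8. S4 stands between C1 and O8, so the two reacting ends of partner A are linked through sulfur. C6 carries the thienyl ring, and C2 is the alkyne end with the hydrogen on it. C2 and C6 are neighbours, so both new bonds land on the same triple bond. C1-C6 and O8-C2 are the two new bonds, and the product is a five-membered ring of C1, S4, O8, C2 and C6. C1-S4 drops to a single bond, and C6-C2 is drawn as a double bond in the ring.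

The forecaster reasoned that the thienyl ring on C6 would soak up charge building there and ease the climb somewhat. It argued that the heavily substituted carbon C1 would push the barrier up. It also reasoned that a triple bond would lose its pi bonding before the new bonds paid that back. From these points the forecaster inferred a figure for the barrier. The forecaster reasoned that a new carbon-carbon bond should be intrinsically longer at a saddle than a new carbon-oxygen bond. It expected C1-C6 to stay the longer of the two and O8-C2 to be the tighter. The forecaster judged that both bonds would still be short of their final lengths and that the alkyne would have begun to bend. It concluded that the transition state should lie central on the path.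

Now to the optimised structure. The motion across the top of the climb comes with a single imaginary frequency of 472i cm-1. C1-C6 makes up 34% of the stretching of the two forming bonds in the imaginary mode, and O8-C2 makes up 66% of the stretching of the two forming bonds in the imaginary mode. Start with the carbon end of the ring, where the calculation has C1-C6 at 2.49 Å at the transition state. The forecast of 2.30 Å for C1-C6 came out 0.19 Å too short. The oxygen end comes out with O8-C2 at 1.89 Å. The forecast of 2.08 Å for O8-C2 came out 0.19 Å too long. The finished ring has C1-C6 at 1.53 Å at the product end of the path and O8-C2 at 1.35 Å.

How far have the bonds come at the saddle point? By bond order is meant the Wiberg bond order in the IAO basis, by charge the IAO charge, at B3LYP-D3(BJ)/def2-SVP. The two forming bonds show a bond order of 0.23 for C1-C6 at the transition state and a bond order of 0.44 for O8-C2. The remaining bonds of the ring stand at a bond order of 1.33 for C1-S4, a bond order of 2.36 for C6-C2 and a bond order of 1.07 for S4-O8. C1-C6 stands at 24% of its change in bond order, and O8-C2 stands at 39% of its change in bond order. On average the two forming bonds stand at 31% of their change in bond order. As for the look of the saddle point, the blind forecast that the transition state would be central does not hold: the saddle point is early.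

The atoms of the oxygen end can be followed as well. The path starts with O8 with a charge of -0.81 e at the reactant end of the path and has O8 with a charge of -0.65 e at the transition state. Its alkyne neighbour starts as C2 with a charge of -0.18 e at the reactant end of the path and stands as C2 with a charge of -0.08 e at the transition state. Turning to the orbitals of the two partners, the gap from the HOMO of partner B to the LUMO of partner A at B3LYP-D3(BJ)/def2-SVP, 4.6 eV, is smaller than the gap from the HOMO of partner A to the LUMO of partner B at B3LYP-D3(BJ)/def2-SVP, 5.1 eV.

Now for what the step costs. Energies are given in electronic energy at ωB97M-V/def2-TZVP//B3LYP-D3(BJ)/def2-SVP in the gas phase, unless something else is named, and a barrier is counted from the complex of the two partners. For the whole step the calculation has a reaction energy in electronic energy between the minima at the two ends of the path at ωB97M-V/def2-TZVP//B3LYP-D3(BJ)/def2-SVP in the gas phase that comes to -41.3 kcal/mol. Reshaping the two partners is the bill to look at next: the electronic distortion energy of partner B at B3LYP-D3(BJ)/def2-SVP in the gas phase, 10.1 kcal/mol, is smaller than that of partner A, 16.3 kcal/mol. The 16.3 kcal/mol of electronic energy to distort partner A, the 10.1 kcal/mol of electronic energy to distort partner B and the electronic interaction energy of -14.1 kcal/mol between them add up to the barrier of 12.3 kcal/mol in electronic energy above the separated molecules at B3LYP-D3(BJ)/def2-SVP in the gas phase. The figure that remains is a 30.4 kcal/mol barrier in electronic energy above the complex of the two partners at ωB97M-V/def2-TZVP//B3LYP-D3(BJ)/def2-SVP in the gas phase. The blind forecast of 22.0 kcal/mol for the barrier in electronic energy above the complex of the two partners at ωB97M-V/def2-TZVP//B3LYP-D3(BJ)/def2-SVP in the gas phase came out 8.4 kcal/mol too low.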